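The groups around the reacting atoms can be read straight off the reaction as drawn, `CC(=O)[N-:7][N+:8](C)=[CH2:6].C/[CH:4]=[CH:2]/C#N>>CC(=O)[N:7]1[N:8](C)[CH2:6][C@@H:4](C)[C@@H:2]1C#N`. On the left stands `[CH2:6]=[N+:8](C)[N-:7]C(C)=O`, whose three-atom chain runs from N7, which carries the acetyl group and a formal negative charge, through N8, which carries a methyl group and a formal positive charge, to C6, a methylene end doubly bonded to N8. Its partner `C/[CH:4]=[CH:2]/C#N` has a carbon-carbon double bond between C4, which bears a methyl group, and C2, which bears the cyano group. As drawn, from left to right, this step is a 1,3-dipolar cycloaddition of an azomethine imine to an alkene. Two bonds form: C6-C4 forms between the methylene end and the carbon bearing the methyl group, and N7-C2 forms between the nitrogen bearing the acetyl group and the carbon bearing the cyano group. In the same step C6-N8 drops to a single bond and C4-C2 drops to a single bond. The drawn product holds a five-membered ring of N7, N8, C6, C4 and C2, with the acetyl group on N7, methyl groups on N8 and C4, and the cyano group on C2.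

The saddle point has the exo shape. It and the minima on both sides were optimised at B3LYP-D3(BJ)/def2-SVP, and each further level named here is a single point on those structures. Two questions stay open. How high is the barrier at each level? And how far does the number differ from one level to another? For what comes next, the level is B3LYP-D3(BJ)/def2-SVP in the gas phase and the energies are given in electronic energy, unless something else is named; a barrier is counted from the separated molecules. For the step as found, the calculation gives a barrier of 6.0 kcal/mol in electronic energy above the separated molecules at B3LYP-D3(BJ)/def2-SVP in the gas phase. The balance of the step is a reaction energy of -37.4 kcal/mol in electronic energy between the separate, relaxed molecules of the two sides at B3LYP-D3(BJ)/def2-SVP in the gas phase.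

One further level keeps the basis set and changes the functional. The step then carries a barrier of 5.0 kcal/mol in electronic energy above the separated molecules at PBE0-D3(BJ)/def2-SVP//B3LYP-D3(BJ)/def2-SVP in the gas phase. Going from B3LYP-D3(BJ)/def2-SVP to PBE0-D3(BJ)/def2-SVP//B3LYP-D3(BJ)/def2-SVP, in electronic energy in the gas phase, lowers the barrier, counted from the separated molecules, by 1.1 kcal/mol. Its balance comes to a reaction energy of -46.3 kcal/mol in electronic energy between the separate, relaxed molecules of the two sides at PBE0-D3(BJ)/def2-SVP//B3LYP-D3(BJ)/def2-SVP in the gas phase.

Three levels remain, and they share a basis set of their own. Each differs from the level of the geometry in functional and in basis set. The first of the three assigns the step a barrier of 12.7 kcal/mol in electronic energy above the separated molecules at M06-2X/def2-TZVP//B3LYP-D3(BJ)/def2-SVP in the gas phase. Going from B3LYP-D3(BJ)/def2-SVP to M06-2X/def2-TZVP//B3LYP-D3(BJ)/def2-SVP, in electronic energy in the gas phase, raises the barrier, counted from the separated molecules, by 6.7 kcal/mol. The balance here is a reaction energy of -37.6 kcal/mol in electronic energy between the separate, relaxed molecules of the two sides at M06-2X/def2-TZVP//B3LYP-D3(BJ)/def2-SVP in the gas phase. Second of the three comes a barrier of 12.9 kcal/mol in electronic energy above the separated molecules at ωB97X-D/def2-TZVP//B3LYP-D3(BJ)/def2-SVP in the gas phase. Going from B3LYP-D3(BJ)/def2-SVP to ωB97X-D/def2-TZVP//B3LYP-D3(BJ)/def2-SVP, in electronic energy in the gas phase, raises the barrier, counted from the separated molecules, by 6.8 kcal/mol. For the balance, the calculation has a reaction energy of -39.2 kcal/mol in electronic energy between the separate, relaxed molecules of the two sides at ωB97X-D/def2-TZVP//B3LYP-D3(BJ)/def2-SVP in the gas phase. The series closes with a barrier of 12.7 kcal/mol in electronic energy above the separated molecules at ωB97M-V/def2-TZVP//B3LYP-D3(BJ)/def2-SVP in the gas phase. Going from B3LYP-D3(BJ)/def2-SVP to ωB97M-V/def2-TZVP//B3LYP-D3(BJ)/def2-SVP, in electronic energy in the gas phase, raises the barrier, counted from the separated molecules, by 6.6 kcal/mol. The balance of the step stands at a reaction energy of -40.3 kcal/mol in electronic energy between the separate, relaxed molecules of the two sides at ωB97M-V/def2-TZVP//B3LYP-D3(BJ)/def2-SVP in the gas phase.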